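`CC[C@H:4]1CCC[CH2:5][N:2]1[C:3](=[O:1])[CH2:6]n1c(SCc2cccc(C(F)(F)F)c2)nc2ncccc21`

On the carbonyl carbon C3 sit O1 and the methylene C6, and on the ring nitrogen N2 sit its ring neighbours C4 and C5. Here is the whole thing: `CC[C@H:4]1CCC[CH2:5][N:2]1[C:3](=[O:1])[CH2:6]n1c(SCc2cccc(C(F)(F)F)c2)nc2ncccc21`. C4 is a stereocentre carrying an ethyl group, C5 is a plain ring methylene, and both belong to a piperidine ring. C6 leads away to a ring nitrogen of a fused imidazole and pyridine system, and the imidazole carbon next to that nitrogen holds a sulfur bearing a benzyl group with a trifluoromethyl group in the meta position. No bond forms or breaks: this is a turn about the carbon-nitrogen bond of a tertiary amide. The axis is C3-N2, and the carbonyl end and the piperidine end swing against each other about it while the fused rings and the benzyl arm ride along. The coordinates and energies are those of a neural network potential, OrbMol v2. Seen from the carbonyl, the nitrogen end has an ethyl side and a methylene side, and the carbonyl end has O1 on one flank and C6 on the other.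

My questions before going on: which ring neighbour of N2 faces O1 at each stage? Which way do C4 and C5 lean at the top? How far does C3-N2 stretch on the way over, and does N2 go pyramidal there? What does the turn cost?

Start with the sides. Before the turn C4 stands on the side of O1, and after the turn C5 does. At the transition state the torsion angle O1-C3-N2-C4 comes to -69°; it is about 0° before the turn and about -160° after the turn. At the saddle point the dihedral angle O1-C3-N2-C5 comes to 60°; it is about 145° before the turn and about -15° after the turn. At the saddle point C4 and C5 straddle the carbonyl plane and lean toward O1.

Now the axis itself. C3-N2 is 1.36 Å before the turn, 1.43 Å at the saddle and 1.36 Å after the turn. The sum of the three bond angles at N2 moves from 351° through about 340° at the saddle point to 353°.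

The other bonds at the carbonyl carbon come next. C3-O1 moves from 1.22 Å before the turn to 1.20 Å in the transition structure and to 1.22 Å after the turn. C3-C6 is 1.54 Å before the turn, 1.52 Å at the saddle and 1.54 Å after the turn.

The potential imitates ωB97M-V with def2-TZVPD. That sets the footing for the energy profile.

Barriers start from the starting minimum, in gas-phase electronic energy. The turn costs a barrier of 10.4 kcal/mol. The path was followed from a single starting conformer. The profile closes with 9.4 kcal/mol for the reverse step, and the second minimum sits 1.0 kcal/mol above the first. Just one of the two paths over the top was calculated.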